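I start with what the forecaster could see. It saw two drawn molecules, the list of bonds that change, and the method. It saw no energy, no length, no charge from any calculation.

Let me set out the same structures for myself. To name the two molecules: partner A is `[CH:8]#[N+:7][CH2-:5]`, which bears C5, N7 and C8, and partner B is `COC(=O)C1=CC(=O)[CH:3]=[CH:2]C1=O`, which bears C2 and C3. In partner A the three labelled atoms stand in a row, and the drawing puts a formal negative charge on C5 and a formal positive charge on N7. In partner B the atoms C2 and C3 are the two ends of a ring double bond, and each end has a ring carbonyl group next to it. An ester group stands on the other double bond of that six-membered ring. The product is `COC(=O)C1=CC(=O)[C@@H:3]2[CH2:5][N:7]=[CH:8][C@@H:2]2C1=O`. I read off what must happen. C8-C2 forms. C5-C3 forms. A five-membered ring is fused onto the six-membered one.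

Now the forecaster's reasoning. The forecaster pictured C5 as a carbanion-like end and C8 as an electrophilic end, which is probably mistaken, since in a simple nitrile ylide such as partner A the nucleophilic end is usually the nitrile carbon, C8. It reasoned that the ring alkene of partner B, flanked by carbonyl groups, should accept electrons readily. On the forecaster's picture, the main interaction was expected to be donation from the C5 end into the alkene. With so nucleophilic a donor and so willing an acceptor, the barrier should come out small but positive. On the geometry, the forecaster argued that C5 would reach C3 ahead of the other pair, so that contact should be the tighter one at the saddle point. The forecaster thought that C8 would lag and that its contact to C2 should still be long. Finally, the forecaster reasoned that a low barrier and the making of two carbon-carbon bonds should put the transition state close to the reactants.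

I go to the computed saddle point, geometry first. It is a true one, with a single imaginary frequency of 286i cm-1. I take the bond from the C8 end. The optimised structure has a C8-C2 distance of 2.35 Å at the transition state. On this length, the forecast of 2.75 Å for C8-C2 is 0.40 Å longer than the calculated value. I move to the C5 end. Here I find a C5-C3 distance of 2.56 Å. The forecast of 2.20 Å for C5-C3 is 0.36 Å shorter than the calculated value.

Next question: how far have the bonds come? A convention before I go on: by bond order is meant the Wiberg bond order in the IAO basis, by charge the IAO charge, at B3LYP-D3(BJ)/def2-SVP. Then C8-C2 has made 23% of its change in bond order at the transition state, and C5-C3 has made 19% of its change in bond order. For the pair, the two forming bonds have made 21% of their change in bond order on average. As to where the saddle point lies on the path, the blind forecast that the transition state would be early holds: the transition state is early.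

How much charge has moved between the molecules? In the calculation partner A has given up 0.26 e of charge at the transition state.

Only the energies are left. The convention: energies are given in electronic energy at ωB97M-V/def2-TZVP//B3LYP-D3(BJ)/def2-SVP in the gas phase, unless something else is named, and a barrier is counted from the separated molecules. For the whole step the calculation gives a -72.8 kcal/mol reaction energy in electronic energy between the separate, relaxed molecules of the two sides at ωB97M-V/def2-TZVP//B3LYP-D3(BJ)/def2-SVP in the gas phase. The saddle point comes out with a -4.3 kcal/mol barrier in electronic energy above the separated molecules at ωB97M-V/def2-TZVP//B3LYP-D3(BJ)/def2-SVP in the gas phase. For that quantity, the blind forecast of 6.0 kcal/mol for the barrier in electronic energy above the separated molecules at ωB97M-V/def2-TZVP//B3LYP-D3(BJ)/def2-SVP in the gas phase lies 10.3 kcal/mol over the calculated value.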